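The bond to be made in `c12c(cc(cc2Oc2cnc(C(N(C)C)=O)cn2)C(N(C[CH:7]=[CH2:4])c2ncc(n[c:6]2)OC)=O)oc(c1)C>>c12ncc(OC)n[c:6]1[C@H:7]([CH2:4])CN2C(c1cc(c2c(c1)oc(c2)C)Oc1ncc(nc1)C(N(C)C)=O)=O` is C7-C6; none is drawn as broken, and C4-C7 becomes a single bond. The step is an attack of an aryl radical on an allyl group that makes a five-membered ring. C6 is a ring carbon of the heteroaromatic ring that carries the methoxy group. It bears no hydrogen and is bonded to a ring nitrogen and to the ring carbon that holds the amide nitrogen. C7 is the inner carbon of the allyl double bond, joined through a methylene group to that same amide nitrogen, and C4 is the terminal methylene carbon. In the product, C4 stands outside the new ring, attached to C7, and carries the unpaired electron. The amide carbonyl links this region to the fused aryl ether with its dimethylamide group, which holds none of the reacting atoms. How far apart are C7 and C6 in the transition structure? How much has C4-C7 stretched there? The saddle point has a C7-C6 distance of 2.23 Å at the transition state, alongside C4-C7 measuring 1.35 Å in the transition structure. Set beside this is C4-C7 measuring 1.32 Å at the reactant end. Completing the comparison are C4-C7 measuring 1.49 Å in the path's last minimum and C7-C6 measuring 1.52 Å at the product end. How high is the climb to this geometry, and where does the step finish? For the energies, barriers start from the minimum on the reactant side, as gas-phase electronic energy. The neural network potential OrbMol v2 gave energies and coordinates. The calculation yields a barrier of 7.5 kcal/mol. For the step as a whole, it finds a -28.4 kcal/mol reaction energy, from start to end of the path. The path started from a single starting conformer. The potential approximates ωB97M-V with def2-TZVPD.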